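I start with the groups around the atoms that change, as drawn: `COC(OC)[C:8]([C-:6](C#N)[N+:2](C1CC1)=[CH2:7])=[O:5]>>COC(OC)[C:8]1=[C:6](C#N)[N:2](C2CC2)[CH2:7][O:5]1`. The methylene end C7 sits on N2, and N2 also carries a cyclopropyl group. C6, the next atom along from N2, bears the cyano group and is bonded to C8. C8 is the carbonyl carbon: it holds O5 and a dimethoxymethyl group. As drawn, from left to right, this step is a ring closure of an acyl azomethine ylide to a 4-oxazoline. I write out the bond changes. C7-O5 forms. N2-C7 drops to a single bond. C8-O5 drops to a single bond. C6-C8 rises to a double bond. The product has a five-membered ring. That settles what changes.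

Now the energy. The saddle point and the minima on both sides were optimised at B3LYP-D3(BJ)/def2-SVP. Every other level I use is a single point on those geometries. Two questions are open. How high is the barrier at the geometry's own level? How far does the number shift at each other level? What follows is electronic energy at B3LYP-D3(BJ)/def2-SVP in the gas phase, with each barrier counted from the reactant at its lowest located minimum, wherever nothing else is named. The calculation gives an 8.3 kcal/mol barrier above the reactant at its lowest located minimum, in electronic energy at B3LYP-D3(BJ)/def2-SVP in the gas phase. The step comes out with a reaction energy that comes to -4.4 kcal/mol between the reactant and the product, each at its lowest located minimum, in electronic energy at B3LYP-D3(BJ)/def2-SVP in the gas phase.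

I take the basis set next, so I go to B3LYP-D3(BJ)/def2-TZVP. This step has an 8.6 kcal/mol barrier above the reactant at its lowest located minimum, in electronic energy at B3LYP-D3(BJ)/def2-TZVP//B3LYP-D3(BJ)/def2-SVP in the gas phase. Its product side stands at a reaction energy that comes to -3.9 kcal/mol between the reactant and the product, each at its lowest located minimum, in electronic energy at B3LYP-D3(BJ)/def2-TZVP//B3LYP-D3(BJ)/def2-SVP in the gas phase. Going from B3LYP-D3(BJ)/def2-SVP to B3LYP-D3(BJ)/def2-TZVP//B3LYP-D3(BJ)/def2-SVP, in electronic energy in the gas phase, moves the barrier, counted from the reactant at its lowest located minimum, by 0.3 kcal/mol: the two values count as about the same.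

Then a different functional. What does M06-2X/def2-TZVP make of these structures? I note a 9.4 kcal/mol barrier above the reactant at its lowest located minimum, in electronic energy at M06-2X/def2-TZVP//B3LYP-D3(BJ)/def2-SVP in the gas phase. Beside it goes a reaction energy that comes to -9.3 kcal/mol between the reactant and the product, each at its lowest located minimum, in electronic energy at M06-2X/def2-TZVP//B3LYP-D3(BJ)/def2-SVP in the gas phase. Going from B3LYP-D3(BJ)/def2-SVP to M06-2X/def2-TZVP//B3LYP-D3(BJ)/def2-SVP, in electronic energy in the gas phase, raises the barrier, counted from the reactant at its lowest located minimum, by 1.1 kcal/mol.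

Two levels remain, and I take them in turn. With ωB97M-V/def2-TZVP I write down a 7.0 kcal/mol barrier above the reactant at its lowest located minimum, in electronic energy at ωB97M-V/def2-TZVP//B3LYP-D3(BJ)/def2-SVP in the gas phase. The product entry here is a reaction energy that comes to -10.3 kcal/mol between the reactant and the product, each at its lowest located minimum, in electronic energy at ωB97M-V/def2-TZVP//B3LYP-D3(BJ)/def2-SVP in the gas phase. Going from B3LYP-D3(BJ)/def2-SVP to ωB97M-V/def2-TZVP//B3LYP-D3(BJ)/def2-SVP, in electronic energy in the gas phase, lowers the barrier, counted from the reactant at its lowest located minimum, by 1.3 kcal/mol.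

One level is left. I note a 7.4 kcal/mol barrier above the reactant at its lowest located minimum, in electronic energy at ωB97X-D/6-311+G(d,p)//B3LYP-D3(BJ)/def2-SVP in the gas phase. Next to that stands a reaction energy that comes to -8.5 kcal/mol between the reactant and the product, each at its lowest located minimum, in electronic energy at ωB97X-D/6-311+G(d,p)//B3LYP-D3(BJ)/def2-SVP in the gas phase. Going from B3LYP-D3(BJ)/def2-SVP to ωB97X-D/6-311+G(d,p)//B3LYP-D3(BJ)/def2-SVP, in electronic energy in the gas phase, moves the barrier, counted from the reactant at its lowest located minimum, by 0.9 kcal/mol: the two values count as about the same.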